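`C[Si](C)(C)O[C@H:7](C)[C:5](=O)[N:6]=[N+:1]=[N-:8]`

Three bonds are at stake here: C7-N6, C7-C5 and N6-N1. The reaction as drawn is `C[Si](C)(C)O[C@H:7](C)[C:5](=O)[N:6]=[N+:1]=[N-:8]>>C[Si](C)(C)O[C@H:7](C)[N:6]=[C:5]=O.[N:1]#[N:8]`.

As drawn, from left to right, this step is a Curtius rearrangement.

What is the starting molecule? It is a single molecule, an acyl azide, `C[C@@H:7](O[Si](C)(C)C)[C:5](=O)[N:6]=[N+:1]=[N-:8]`. C5 is a carbonyl carbon: it bears a doubly bonded oxygen and is joined to C7 on one side and to N6 on the other. The azide chain runs from N6 through N1 to N8, with double bonds drawn along it, a formal positive charge on N1 and a formal negative charge on N8.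

What sits at C7? This carbon is a stereocentre. It bears a hydrogen, a methyl group, the oxygen of a trimethylsilyl ether and C5. The silicon carries three methyl groups, and the silicon-oxygen bond is untouched by the reaction.

What changes at C7? C7-C5 breaks and C7-N6 forms, and the hydrogen, the methyl group and the silyl ether oxygen all remain on this carbon. The labelled structures draw C7 with the same arrangement on both sides, N6 standing in the place of C5.

What becomes of the azide chain? N6-N1 breaks, and N1-N8 rises to a triple bond. N1 and N8 leave as dinitrogen, `N#N`, and the two formal charges are gone.

What becomes of C5? C5-N6 rises to a double bond, and C5 keeps its oxygen. This carbon now bears two double bonds, one to N6 and one to oxygen: the new isocyanate group of `C[C@H:7]([N:6]=[C:5]=O)O[Si](C)(C)C`, attached through N6 to C7.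

Both barriers count from the reactant at its lowest located minimum, at B3LYP-D3(BJ)/def2-SVP, with geometries and harmonic frequencies of that level, as an ideal gas at 298.15 K and 1 atm; in this class one molecule passes through the saddle point.

The Gibbs free energy of activation is the electronic barrier plus the changes in zero-point energy and thermal enthalpy, plus the entropy term, which is minus the temperature times the change in entropy.

The barrier goes from 32.9 kcal/mol in electronic energy to 29.7 kcal/mol in free energy: by -3.2 kcal/mol.

One molecule keeps its translation and nearly all its rotation: the entropy term alone comes to -0.9 kcal/mol.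

Over 220 counted reactions of the class: a median of -3.6 kcal/mol, -4.9 kcal/mol to -3.1 kcal/mol for four in five; here it lies inside that range.

Among these reactions a correction of -3.6 kcal/mol brought the electronic barrier to the one in free energy, within a margin of 1.3 kcal/mol, in at least four cases in five.

Here: 32.9 kcal/mol less 3.6 kcal/mol leaves 29.3 kcal/mol, against 29.7 kcal/mol computed: 0.4 kcal/mol apart, inside the margin.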